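The reaction as drawn is `C/[CH:1]=[CH:4]/[CH:7]=[CH:9]/C.CC/[CH:3]=[N:5]/C>>CC[C@@H:3]1[C@H:1](C)[CH:4]=[CH:7][C@H:9](C)[N:5]1C`. A methyl group sits on each end of the diene, on C1 and on C9, and the inner carbons C4 and C7 next to them carry no group. The partner `CC/[CH:3]=[N:5]/C` has an ethyl group on its carbon C3 and a methyl group on its nitrogen N5. The step drawn here, read from left to right, is a hetero-Diels-Alder reaction of a diene with a heterodienophile. Two bonds form: C1-C3 joins carbon to carbon, and C9-N5 joins the other end of the diene to the nitrogen. In the product C4-C7 rises to a double bond, while C1-C4, C7-C9 and C3-N5 each drop to a single bond. The product is a ring of six atoms.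

At the saddle point the reacting atoms form a ring of six atoms, and its shape is endo. This saddle point and the minima on both sides were optimised at B3LYP-D3(BJ)/def2-SVP, and every other level is a single point on those geometries. How high is the barrier at each level, and how far apart do the values lie? Here the level is B3LYP-D3(BJ)/def2-SVP in the gas phase, energies are told in electronic energy and a barrier is measured from the separated molecules, save where something else is named. For the step, the calculation gives a barrier that comes to 21.1 kcal/mol above the separated molecules, in electronic energy at B3LYP-D3(BJ)/def2-SVP in the gas phase. The first single point yields a barrier that comes to 19.3 kcal/mol above the separated molecules, in electronic energy at PBE0-D3(BJ)/def2-SVP//B3LYP-D3(BJ)/def2-SVP in the gas phase. The second single point yields a barrier that comes to 22.1 kcal/mol above the separated molecules, in electronic energy at PBE0-D3(BJ)/def2-TZVP//B3LYP-D3(BJ)/def2-SVP in the gas phase.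

What separates the two ends of the step? The geometry's own level has a reaction energy that comes to -25.6 kcal/mol between the separate, relaxed molecules of the two sides, in electronic energy at B3LYP-D3(BJ)/def2-SVP in the gas phase. The first single point yields a reaction energy that comes to -34.4 kcal/mol between the separate, relaxed molecules of the two sides, in electronic energy at PBE0-D3(BJ)/def2-SVP//B3LYP-D3(BJ)/def2-SVP in the gas phase. The second yields a reaction energy that comes to -28.7 kcal/mol between the separate, relaxed molecules of the two sides, in electronic energy at PBE0-D3(BJ)/def2-TZVP//B3LYP-D3(BJ)/def2-SVP in the gas phase.

What remains is the gap between each single point and the geometry's own level, taken for the barrier. Set against B3LYP-D3(BJ)/def2-SVP, PBE0-D3(BJ)/def2-SVP//B3LYP-D3(BJ)/def2-SVP lowers the barrier, counted from the separated molecules, by 1.8 kcal/mol; both barriers are in electronic energy in the gas phase. For the second single point, set against B3LYP-D3(BJ)/def2-SVP, PBE0-D3(BJ)/def2-TZVP//B3LYP-D3(BJ)/def2-SVP moves the barrier, counted from the separated molecules, by 1.0 kcal/mol: the two values count as about the same; both barriers are in electronic energy in the gas phase.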